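The bonds to make and break come straight off the drawing: in `C(OC(c1c2cc([N+](=O)[O-])ccc2[nH]c(=O)[c:7]1[O-:5])=O)C.C=C[CH2:8][Br:3]>>[nH]1c2ccc(cc2c(C(=O)OCC)[c:7](c1=O)[O:5][CH2:8]C=C)[N+](=O)[O-].[Br-:3]`, O5-C8 forms and C8-Br3 breaks.

In kind, the step is a displacement of halide from an alkyl halide by an aryloxide.

Now look at what sits around those atoms. In the substrate O5 is drawn with a minus sign and hangs on C7, a ring carbon. One neighbour of C7 is the ring carbonyl carbon, and the other neighbour carries the ethyl ester group. The substrate has two fused six-membered rings, and a nitro group sits on the carbocyclic one. On the other partner, C8 is a methylene carbon that carries Br3 and a vinyl group, and that vinyl group is drawn the same on both sides of the arrow. In the product O5 joins C7 and C8 as an ether oxygen, and the bromine stands alone as bromide.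

That leaves some plain questions. How long are the two bonds at the saddle point? How do O5, C8 and Br3 line up there? Which partner gives up electrons? How high is the barrier?

The transition state shows O5-C8 at 1.91 Å and C8-Br3 at 2.63 Å in the transition structure. Set beside these are C8-Br3 at 1.98 Å at the path's start and O5-C8 at 1.46 Å at the path's end. The three atoms make an angle O5-C8-Br3 of 165° in the transition structure.

Now to the bonds themselves: GFN2-xTB gave the Wiberg bond orders and the charges. How far has each one changed in that picture? The structure has a bond order of 0.41 for O5-C8 at the transition state and a bond order of 0.33 for C8-Br3. And what of C7-O5, which is drawn on both sides of the arrow? The bond that ties this oxygen to the ring carries a bond order of 1.37 for C7-O5.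

Which partner gives electrons? The substrate has given up charge at the transition state, and the allyl bromide has taken up charge at the transition state.

The height of the climb is the last question.

OrbMol v2 (a neural network potential) supplied the energies and geometries.

For the energies, gas-phase free energy (298 K and 1 atm, low modes treated after Grimme) is meant, counted from the complex of both partners, save where noted.

This step carries a 20.2 kcal/mol barrier. The path was followed from a single starting conformer. The potential mimics ωB97M-V with def2-TZVPD.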